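Exam question: trace the step `O=[N+]([O-])c1cccc([C:3]#[CH:4])c1.C[S:7][OH:9]>>C[S@:7](/[CH:4]=[CH:3]/c1cccc([N+](=O)[O-])c1)=[O:9]` along its path, bond by bond, and state how high its barrier is.

Start with the left side. C3 and C4 are the two carbons of a terminal triple bond. C3 carries a benzene ring, and that ring bears a nitro group meta to C3. C4 carries one hydrogen. In the partner, S7 bears a methyl group and O9, and O9 bears H9.

Now the right side. The methyl group and O9 remain on S7, and O9 is drawn double to S7 and carries no hydrogen. S7 is bonded to C4, the former H9 sits on C3, and the benzene ring remains on C3. C3-C4 is drawn as a double bond, with S7 and the benzene ring trans across it. Three bonds are drawn as changing: C3-H9 forms, C4-S7 forms, and O9-H9 breaks. H9 therefore moves from O9 to C3, and S7 becomes attached to C4.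

The step drawn here, read from left to right, is a syn addition of a sulfenic acid to an alkyne over five centres, giving the vinyl sulfoxide.

The energy scale comes next: energies are given in electronic energy at B3LYP-D3(BJ)/def2-SVP in the gas phase, unless something else is named, and a barrier is counted from the complex of the two partners. For the bonds, bond orders are Wiberg bond orders in the IAO basis.

The atoms to look at on the calculated path are H9, C3, C4 and S7. 25% into the stretch of the path in which the bonds change, the electronic energy at B3LYP-D3(BJ)/def2-SVP in the gas phase stands at 14.2 kcal/mol above the complex of the two partners; C3-H9 is 1.84 Å long (bond order 0.10), C4-S7 is 2.60 Å long (0.17), O9-H9 is 1.00 Å long (0.76).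

Where does the transition state lie? The transition state lies at 50% of the stretch of the path in which the bonds change.

How high does the path stand there? The step has a barrier in electronic energy above the complex of the two partners at B3LYP-D3(BJ)/def2-SVP in the gas phase that comes to 18.3 kcal/mol. Beside it stands a barrier in electronic energy above the complex of the two partners at ωB97M-V/def2-TZVP//B3LYP-D3(BJ)/def2-SVP in the gas phase that comes to 19.6 kcal/mol. The path runs in one stage.

How far have the three bonds come at that point? The three forming and breaking bonds have made 38% of their change in bond order at the transition state, on average: by that measure (under 40% early, over 60% late) it is early; where it lies on the way, in per cent of the stretch, is another measure.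

How do C4-S7 and the two bonds to H9 stand against each other at the transition state? C4-S7 is further along than O9-H9 at the transition state, and at the transition state, C3-H9 is less advanced than C4-S7.

Do O9-H9 and C3-H9 change together or one after the other? Along the path O9-H9 and C3-H9 change together.

Look then at the same three bonds, O9-H9, C3-H9 and C4-S7. 76% into the stretch of the path in which the bonds change, the electronic energy at B3LYP-D3(BJ)/def2-SVP in the gas phase stands at 0.6 kcal/mol below the complex of the two partners; C3-H9 is 1.11 Å long (bond order 0.81), C4-S7 is 2.04 Å long (0.75), O9-H9 is 1.72 Å long (0.10).

At 76% of that stretch the path is not yet at its end: the energy there lies 16.3 kcal/mol above the minimum at the product end of the path. The calculation gives a -16.9 kcal/mol reaction energy in electronic energy between the minima at the two ends of the path at B3LYP-D3(BJ)/def2-SVP in the gas phase. The def2-SVP basis is too small for the bonds of oxidised sulfur. With the geometries unchanged, a better level, ωB97M-V/def2-TZVP, gives this step a reaction energy of -25.8 kcal/mol.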